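Group check in `CCO[C:4]1=[C:8](C)[N:10](C)[C:5](=[O:3])[C:6]1=[O:9]>>CCO[C:4](/[C:8](C)=[N:10]/C)=[C:6]=[O:9].[C-:5]#[O+:3]`: the ring carbon C4 bears an ethoxy group, its double-bond partner C8 a methyl group, and N10 another methyl group. The step drawn here, read from left to right, is a loss of carbon monoxide from a pyrrole-2,3-dione to an imidoylketene.

The reactant is a five-membered ring. Going round it, C4 is double-bonded to C8, C8 is joined to N10, N10 to the carbonyl carbon C5, C5 to the carbonyl carbon C6, and C6 back to C4. C5 carries O3, and C6 carries O9, so the two carbonyl carbons are direct neighbours, with N10 on one side and C4 on the other.

N10-C5 breaks and C5-C6 breaks, two bonds in the same step, and the ring opens. C5 leaves with O3 as `[C-:5]#[O+:3]`, in which C5-O3 rises to a triple bond. In the open chain `CCO[C:4](=[C:6]=[O:9])/[C:8](C)=[N:10]/C`, C6-C4 rises to a double bond, C4-C8 drops to a single bond, and N10-C8 rises to a double bond. C6 now has double bonds to both C4 and O9, and N10 now has only C8 and its methyl group as neighbours.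

The two barriers told here count from the reactant at its lowest located minimum; in this class one molecule passes through the saddle point; all at B3LYP-D3(BJ)/def2-SVP in the gas phase, the geometries and harmonic frequencies too. A barrier with zero-point energy is the electronic barrier plus the change in the energy that vibrations retain at absolute zero. This step has an electronic barrier of 53.0 kcal/mol; with zero-point energy it stands at 49.3 kcal/mol: a correction of -3.7 kcal/mol. 220 steps of the class are counted: their median correction is -3.5 kcal/mol, and four of five run from -3.7 kcal/mol to -3.2 kcal/mol; this step's correction lies at the lower end of that range. To estimate a further step of this class, take 3.5 kcal/mol off its electronic barrier and expect to be within 0.3 kcal/mol, as for at least four in five counted steps. On this step the rule predicts 49.5 kcal/mol, the calculation finds 49.3 kcal/mol, 0.2 kcal/mol away, inside the margin.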